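Which bonds have to be made and broken in `Fc1cc(F)cc(-c2cccc[n:1]2)c1.C[C:5](=[O:3])[O:4][OH:8]>>Fc1cc(F)cc(-c2cccc[n+:1]2[O-:8])c1.C[C:5]([OH:3])=[O:4]`? The step drawn here, read from left to right, is an oxidation of a pyridine at nitrogen to its N-oxide by a peracid. N1-O8 and H8-O3 form, while O8-H8 and O8-O4 break.

What stands at the nitrogen? N1 is a member of a six-membered pyridine ring, bonded to two ring carbons and to no hydrogen. One of those carbons bears a hydrogen. The other carries a phenyl ring, which has a fluorine on each of its two positions meta to the link between the rings.

What stands at the reacting end of the peracid? C5 bears the methyl group, a double bond to O3 and a single bond to O4. O4 is joined to O8, and O8 carries H8 at the end of the chain.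

Where does each of these atoms end up? O8 leaves the peracid and becomes the oxygen on N1. In the new N1-O8 bond, N1 bears a formal positive charge and O8 a formal negative charge. H8 passes to O3, and the second product is acetic acid. In that acid, C5-O3 drops to a single bond, with O3 as the hydroxyl oxygen, and O4-C5 rises to a double bond.

Gas phase, electronic energies, barriers from the separated molecules; the geometries come from B3LYP-D3(BJ)/def2-SVP. 12.4 kcal/mol at B3LYP-D3(BJ)/def2-SVP, 24.0 kcal/mol at ωB97M-V/def2-TZVP: this step's barrier moves by +11.6 kcal/mol between the two. The moves of 58 steps computed alike in its class have the median +10.6 kcal/mol; the middle eight tenths reach from +10.1 kcal/mol to +12.0 kcal/mol: this step lies inside that span. Add the class's median to a barrier at B3LYP-D3(BJ)/def2-SVP: in eight of ten or more of these steps the sum lay within 1.4 kcal/mol of the barrier at ωB97M-V/def2-TZVP; on a next step of the class allow for as much. By themselves this step's two barriers differ by 11.6 kcal/mol; adding the median gives 23.0 kcal/mol and leaves 1.0 kcal/mol: within the allowance. This step is one of the 58 steps counted.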